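`C[C@H:4]1[CH:1]=[C:7](c2ccccc2)[CH2:2][S:9]1(=O)=O>>C/[CH:4]=[CH:1]/[C:7](c1ccccc1)=[CH2:2].O=[S:9]=O`

`CC(=O)OC[C:7]1=[CH:1][C@H:4](C)[S:9](=O)(=O)[CH2:2]1>>CC(=O)OC[C:7](/[CH:1]=[CH:4]/C)=[CH2:2].O=[S:9]=O`

Taken from left to right as drawn, the one reaction is a cheletropic loss of sulfur dioxide from a 3-sulfolene to a diene and so is the other.

The phenyl member and the acetoxymethyl member both have the same ring skeleton on the left-hand side and sulfur dioxide on the right-hand side. Each left-hand side is a single molecule, a five-membered ring of one sulfur and four carbons. In that ring, S9 carries two oxygens and is bonded to C2 and C4, C4 carries a methyl group, and a double bond joins C1 and C7. Each right-hand side is two molecules: sulfur dioxide, built on S9, and an open-chain diene that runs from C4 through C1 and C7 to C2. The bonds C4-S9 and C2-S9 are gone. C4-C1 rises to a double bond, C7-C2 rises to a double bond, and C1-C7 drops to a single bond. The one group that is changed stands on C7, directly on an atom whose bonds change. The phenyl member has a phenyl ring there, and the acetoxymethyl member has an acetoxymethyl group, attached through its methylene carbon. On the left-hand side, that group sits on a double-bonded ring carbon next to C2. On the right-hand side, it sits on an inner carbon of the diene.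

Reactants and products keep the structures optimised at B3LYP-D3(BJ)/def2-SVP, at whichever level their energy is computed; lower means further towards the negative; at 1.0 kcal/mol or less apart, two reaction energies are too close to call; gas phase and electronic energy are common to the four reaction energies; right-hand side less left-hand side, taken between the separate, relaxed molecules of the two sides: that is either member's reaction energy.

For the reaction energy at B3LYP/def2-SVP the calculation returns 3.0 kcal/mol for the phenyl member and 1.0 kcal/mol for the acetoxymethyl member; the difference comes to 2.0 kcal/mol, and the lower value belongs to the acetoxymethyl member.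

Taken at B3LYP-D3(BJ)/def2-SVP, the reaction energy is 10.5 kcal/mol in the phenyl member's case and 8.8 kcal/mol in the acetoxymethyl member's; the two differ by 1.7 kcal/mol, with the acetoxymethyl member the lower.

Subtracting the phenyl member's reaction energy from the acetoxymethyl member's gives the energy of a formal exchange: the acetoxymethyl member's reaction forwards, the phenyl member's backwards.

The step from B3LYP/def2-SVP to B3LYP-D3(BJ)/def2-SVP changes the reaction energy of the phenyl member by +7.5 kcal/mol and that of the acetoxymethyl member by +7.8 kcal/mol; the difference between the two changes by 0.3 kcal/mol, from -2.0 kcal/mol to -1.7 kcal/mol.

The count for this class covers 397 pairs built from 293 reactions: by size, reaction energies shift by 7.8 kcal/mol in the median and differences change by 0.3 kcal/mol; eight in ten differences change by no more than 0.9 kcal/mol; for the 300 pairs that can be ranked at B3LYP/def2-SVP, the ranking at B3LYP-D3(BJ)/def2-SVP is the same in 284, reversed in none and too close to call in 16; this pair is part of that count.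

Given a further pair from this class, the difference at B3LYP/def2-SVP is kept as the estimate at B3LYP-D3(BJ)/def2-SVP, with 0.9 kcal/mol either way covering eight cases out of ten; in 284 of the 300 ranked pairs the lower member stays the same; the 0.3 kcal/mol of a difference compares with 7.8 kcal/mol for a reaction energy on its own: at least double; what is measured is the change of level, not the error of either level.

This pair's own difference changes by 0.3 kcal/mol between the two settings, within the rule's 0.9 kcal/mol; the ranking is the same both times: the acetoxymethyl member lies lower at B3LYP/def2-SVP and at B3LYP-D3(BJ)/def2-SVP.

How often such an estimate holds was counted on some computed cases of the class; for further cases it may hold less often.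

On the same geometries the more reliable ωB97M-V/def2-TZVP gives reaction energies of +18.5 kcal/mol for the phenyl member and +17.7 kcal/mol for the acetoxymethyl member.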